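`C=[CH:1][C:6]1(N(C)N)[C:9](=O)[CH2:2]1`

Four atoms carry every change in this step: C1, C6, C9 and C2, and at the saddle point these reacting atoms make up a ring of four. The starting molecule is `C=[CH:1][C:6]1(N(C)N)[C:9](=O)[CH2:2]1`. In it C6, C9 and C2 are the members of a three-membered carbon ring. C9 is the carbonyl carbon, C2 is a methylene group, and C6 holds both the methylhydrazine nitrogen and the vinyl group, whose attached carbon is C1.

What has to happen to reach `C=[CH:1][C:9](=O)[C:6](N(C)N)=[CH2:2]`? The vinyl carbon leaves C6 and ends on the carbonyl carbon: C6-C1 breaks, C9-C1 forms. The small ring opens as well: C9-C2 breaks. What remains between the old ring atoms is C6-C9, which stays single, and C6-C2, which rises to a double bond. The product is an open chain in which the carbonyl group stands between the vinyl group and the new methylene end.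

Before any height is quoted, a sceptic asks what kind of number it is and from where it is counted. Here energies are given in electronic energy at B3LYP-D3(BJ)/def2-SVP in the gas phase, unless something else is named, and a barrier is counted from the minimum at the reactant end of the path.

How high is the saddle point when the same structures are evaluated at each of the levels at hand? On that point, keeping the structures of the saddle point and of the minima on both sides as B3LYP-D3(BJ)/def2-SVP gave them, the barrier in electronic energy above the minimum at the reactant end of the path in the gas phase is 59.7 kcal/mol at B3LYP-D3(BJ)/def2-SVP, 59.8 kcal/mol at B3LYP/def2-SVP and 61.3 kcal/mol at M06-2X/def2-TZVP.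

Where does the path end in energy? At the geometry's own level the calculation finds a reaction energy in electronic energy between the minima at the two ends of the path at B3LYP-D3(BJ)/def2-SVP in the gas phase that comes to -27.8 kcal/mol. Leaving out the dispersion term yields a reaction energy in electronic energy between the minima at the two ends of the path at B3LYP/def2-SVP//B3LYP-D3(BJ)/def2-SVP in the gas phase that comes to -27.8 kcal/mol. The third level has a reaction energy in electronic energy between the minima at the two ends of the path at M06-2X/def2-TZVP//B3LYP-D3(BJ)/def2-SVP in the gas phase that comes to -24.5 kcal/mol.

What does the dispersion term do to the barrier? As computed, at B3LYP-D3(BJ)/def2-SVP, in electronic energy, the D3(BJ) dispersion term moves the barrier, counted from the minimum at the reactant end of the path, by 0.1 kcal/mol, which counts as about the same. And what is the shift at the remaining level? Here, set against B3LYP-D3(BJ)/def2-SVP, M06-2X/def2-TZVP//B3LYP-D3(BJ)/def2-SVP raises the barrier, counted from the minimum at the reactant end of the path, by 1.6 kcal/mol, both in electronic energy in the gas phase.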